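Student: How does `[H]/N=C\C(N)=C/N` come apart into two molecules in a single step?

Which bonds have to change, and how far has each of them changed at the saddle point? Begin with the labelled drawing, `[H]/N=[CH:8]\[C:6](N)=[CH:1]/[NH2:5]>>N[C:6]#[CH:1].[H]/N=[CH:8]\[NH2:5]`. In the reactant C6 sits in the middle. It carries an amino group, it is singly bonded to the imine carbon C8, and it is doubly bonded to C1. C1 in turn carries the amino nitrogen N5. In the products N5 is found on C8, giving `[H]/N=C\N`, and C6 and C1 remain as the two carbons of `C#CN`.

Reading the two sides against each other gives the list. N5-C8 forms. C6-C8 breaks. N5-C1 breaks. The link between C6 and C1 is drawn double in the reactant and triple in the product. The four atoms N5, C8, C6 and C1 are the only heavy atoms whose bonding changes, and at the transition state the reacting atoms form a ring of four atoms. The amino group on C6 and the imine nitrogen on C8 keep their places on both sides.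

Three questions are open. How close has N5 come to C8 at the saddle point? How stretched are the two breaking bonds? Does the saddle point look like the reactant or like the products?

The RGD1 data set gives the saddle point and the energies: electronic energies at B3LYP-D3/TZVP in the gas phase, each side as the set optimised it, each molecule on its own. Ours, on the set's geometries, are the bond orders (Wiberg, IAO basis) and the IAO charges, at B3LYP-D3(BJ)/def2-SVP. The set assigned the saddle point to this reaction with a trained classifier, and it reports no path followed from it at a DFT level.

On the distances, the optimised saddle point has N5-C8 at 1.52 Å and C6-C8 at 1.76 Å and N5-C1 at 2.03 Å at the transition state. Lengths alone do not say what share of its change each bond has made, and the bond orders speak to that: N5-C8 has made 74% of its change in bond order, and C6-C8 has made 43% of its change in bond order. For the other breaking bond, N5-C1 has made 64% of its change in bond order. Setting the carbon-carbon bond beside the new bond: at the transition state, C6-C8 is less advanced than N5-C8. The two breaking bonds can be put side by side as well, where the bond order of C6-C8 at the transition state, 0.57, is larger than that of N5-C1, 0.40. Between C6 and C1 the analysis finds a C6-C1 bond order of 1.97 at the transition state.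

Now the question of likeness. Over the ring, on average the three forming and breaking bonds stand at 60% of their change in bond order, and this is a late transition state.

How high is the climb? The calculation gives an 85.0 kcal/mol barrier above the reactant. How do the two sides compare? The fragmentation comes with a reaction energy of 34.6 kcal/mol. And for the way back, in which the two molecules join again, the computed energies leave a reverse barrier above the separate products that comes to 50.4 kcal/mol.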